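`N#Cc1cccc([C:4]2=[CH:5][CH2:2][S:7][CH:1]=[CH:6]2)c1`

The one substituent on the six-membered sulfur ring is an aryl group on C4: a benzene ring that carries a cyano group meta to the point of attachment. The reaction as drawn is `N#Cc1cccc([C:4]2=[CH:5][CH2:2][S:7][CH:1]=[CH:6]2)c1>>N#Cc1cccc(/[C:4]([CH:5]=[CH2:2])=[CH:6]/[CH:1]=[S:7])c1`. The step drawn here, read from left to right, is a six-electron ring opening of a 2H-thiopyran, in which the bond from sulfur to the saturated ring carbon breaks, to an open-chain thiocarbonyl compound with a cis middle double bond.

In the reactant, S7 is bonded to C2 and C1. C2 is the saturated ring carbon and carries two hydrogens. C1 carries one hydrogen and is doubly bonded to C6, which also carries one hydrogen and is singly bonded to C4. C4 is doubly bonded to C5, and C5, with one hydrogen, is bonded to C2.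

S7-C2 breaks, and no new pair of atoms becomes bonded. S7-C1 rises to a double bond, C2-C5 rises to a double bond, and C4-C6 rises to a double bond. C5-C4 drops to a single bond, and C6-C1 drops to a single bond.

What is new in the product is an open chain with two ends. S7 is now a thiocarbonyl sulfur bonded to C1 alone, C2 is a terminal methylene end bonded to C5 alone, and C4 bears the aryl group, a vinyl branch and its double bond to C6.

Measured from the reactant at its lowest located minimum, the two barriers share one level, B3LYP-D3(BJ)/def2-SVP, which also gave geometries and harmonic frequencies; the gas counts as ideal, 1 atm, 298.15 K; in this class one molecule passes through the saddle point. A Gibbs free energy of activation adds to the electronic barrier the changes in zero-point energy, thermal enthalpy and, times minus the temperature, entropy. This step's correction, -1.4 kcal/mol, is the barrier in free energy, 21.9 kcal/mol, less the electronic barrier, 23.3 kcal/mol. One molecule keeps its translation and nearly all its rotation: the entropy term alone comes to -0.1 kcal/mol. The class is counted over 290 steps: their median correction is -1.6 kcal/mol, and four in five of them fall between -2.0 kcal/mol and -1.2 kcal/mol; the step told here lies inside that range. On a further step of the class take 1.6 kcal/mol off the electronic barrier and keep a margin of 0.4 kcal/mol: that held in at least four of five counted steps. On this step the rule predicts 21.7 kcal/mol, the calculation finds 21.9 kcal/mol, 0.2 kcal/mol away, inside the margin. B3LYP-D3(BJ)/def2-SVP puts this step's electronic barrier too low: on the same geometries ωB97M-V/def2-TZVP gives 31.2 kcal/mol.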